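`O=c1o[cH:7][cH:1][cH:2][c:4]1F.COB(OC)[C:3]#[CH:6]`

Fluorine sits on C4 of `O=c1o[cH:7][cH:1][cH:2][c:4]1F`, and one neighbour of C4 in the ring is a carbonyl carbon; C7 carries one hydrogen and is bonded to the ring oxygen. In the partner, `COB(OC)[C:3]#[CH:6]`, C3 carries a boron atom with two methoxy groups, and C6 carries one hydrogen. The whole step as drawn is `O=c1o[cH:7][cH:1][cH:2][c:4]1F.COB(OC)[C:3]#[CH:6]>>COB(OC)[C:3]1=[CH:6][C@@H:7]2OC(=O)[C@@:4]1(F)[CH:2]=[CH:1]2`. As drawn, from left to right, this step is a Diels-Alder reaction of a 2-pyrone with an alkyne.

The ring molecule is a cyclic ester: its six-membered ring holds five carbons and one oxygen. The open-chain partner is the dimethyl ester of ethynylboronic acid. The product side holds one molecule, `COB(OC)[C:3]1=[CH:6][C@@H:7]2OC(=O)[C@@:4]1(F)[CH:2]=[CH:1]2`, a bicyclic lactone. Two bonds between carbons are new in it: C4-C3 forms, joining the fluorine-bearing carbon to the boron-bearing carbon, and C7-C6 forms, joining the carbon next to the ring oxygen to the alkyne carbon with the hydrogen. No bond breaks as drawn. In a Kekulé drawing of the ring, C4-C2 and C1-C7 each drop to a single bond, and C2-C1 rises to a double bond. C3-C6, a triple bond in the alkyne, is a double bond in the product. C4 and C7 are the two bridgeheads of the bicycle, and three bridges of two atoms each link them: C3 with C6, C2 with C1, and the carbonyl carbon with the ring oxygen. Both bridgeheads are stereocentres as drawn.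

Electronic energies in the gas phase are used throughout; the two levels differ in how the energy is computed, not in the structures: the geometries are those of B3LYP-D3(BJ)/def2-SVP; each reaction energy is taken between the separate, relaxed molecules of the two sides. For this step the calculation gives a reaction energy of -26.4 kcal/mol at B3LYP/def2-SVP and of -35.7 kcal/mol at B3LYP-D3(BJ)/def2-SVP: a shift of -9.3 kcal/mol. For this class (389 counted steps), the median shift is -9.0 kcal/mol, with eight of ten between -10.6 kcal/mol and -7.8 kcal/mol; this step is among those counted and lies inside that span. As to a further step of the class, take 9.0 kcal/mol off the value at B3LYP/def2-SVP, and the result estimates that step's reaction energy at B3LYP-D3(BJ)/def2-SVP, allowing 1.6 kcal/mol, that span's farthest reach from its median; the margin is on the shift between the two levels alone, not on how accurate either level is. On this step: -26.4 kcal/mol less 9.0 kcal/mol gives -35.4 kcal/mol, against -35.7 kcal/mol at B3LYP-D3(BJ)/def2-SVP, a gap of 0.3 kcal/mol, inside the margin.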